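Take the reaction as drawn and look at what sits on the reacting atoms: `CC(=O)[N-:9]/[N+:7](C)=[N:5]/C.C/[CH:1]=[CH:6]/CC#N>>CC(=O)[N:9]1[N:7](C)[N:5](C)[C@H:6](CC#N)[C@H:1]1C`. As drawn, from left to right, this step is a 1,3-dipolar cycloaddition of an azimine to an alkene.

What do you have on the left? The first molecule is a chain of three nitrogens, N9, N7 and N5. N9 carries the formal negative charge and bears an acetyl group, so a carbonyl carbon stands directly next to this end of the chain. N7, the central nitrogen, carries the formal positive charge and bears a methyl group. N5, at the other end, bears a methyl group too and is joined to N7 by a double bond.

And the second molecule? It is an open-chain alkene with a trans double bond between C1 and C6. C1 bears a methyl group and one hydrogen. C6 bears one hydrogen and a cyanomethyl group, so a methylene stands between C6 and the cyano group. The cyano group takes no part in the bond changes as drawn.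

Which bonds change? Two bonds form, each from an end of the nitrogen chain to a carbon of the alkene: N5-C6 is a new bond, and N9-C1 is a new bond. That pairing puts the methyl-bearing N5 on the carbon with the cyanomethyl group, and the acetyl-bearing N9 on the carbon with the methyl group. N5-N7 drops to a single bond, and C6-C1 drops to a single bond.

What stands on the right? A neutral five-membered ring of three nitrogens and two carbons, with no formal charge on N9 or N7, and with C1 and C6 drawn as defined stereocentres.

Gas phase, electronic energies, barriers from the separated molecules; the geometries come from B3LYP-D3(BJ)/def2-SVP. This step's barrier is 16.1 kcal/mol at B3LYP/def2-SVP and 4.8 kcal/mol at B3LYP-D3(BJ)/def2-SVP: it moves by -11.3 kcal/mol. The 154 steps of its class computed alike show -10.3 kcal/mol in the median for that change, eight of ten between -11.6 kcal/mol and -8.5 kcal/mol: this step lies inside that span. In eight of ten or more of these steps the class's median, added to the barrier at B3LYP/def2-SVP, gave the barrier at B3LYP-D3(BJ)/def2-SVP to within 1.8 kcal/mol: on a next step of the class computed alike allow for that much. For this step too the sum came within the allowance: 5.8 kcal/mol, 1.0 kcal/mol from its barrier at B3LYP-D3(BJ)/def2-SVP. This step's barrier is better taken from ωB97M-V/def2-TZVP, which on the same geometries gives 12.4 kcal/mol.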